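Which bonds change in the step `CS[C:6]([O:7][CH2:5][CH:4]=[CH2:2])=[CH2:9]>>CS[C:6](=[O:7])[CH2:9][CH2:2][CH:4]=[CH2:5]`, and how high is the barrier of that step?

The bond to be made is C9-C2 and the bond to be broken is O7-C5. In the reactant, C6 carries three things: the sulfur with its methyl group, O7, and a double bond to the methylene end C9. O7 in turn carries the allyl group, whose atoms run C5, C4, C2, with the double bond between C4 and C2. Read along the backbone, the atoms stand in an open chain C9, C6, O7, C5, C4, C2, with a double bond at each end of the chain and three single bonds between them. The bond to be broken is the middle one of those five links, and the bond to be made joins the two terminal methylene carbons of the chain.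

The double bonds have to shift as well. C6-O7 rises to a double bond, and C5-C4 rises to a double bond. C9-C6 drops to a single bond, and C4-C2 drops to a single bond. The product is an open chain again: C6 bears O7 as a carbonyl oxygen and still holds the sulfur with its methyl group, C9 and C2 are neighbouring methylene groups, and C4 and C5 share a terminal double bond. The allyl fragment has thus changed ends: C5 is held to oxygen in the reactant and is the free methylene end in the product, whereas C2 is the free end in the reactant and is bound to C9 in the product. The sulfur and its methyl group stand outside the bonds that change. In the calculation, the reacting atoms at the saddle point form a ring of six atoms with the shape of a boat.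

Each number in a solvent rests on single points at the gas-phase geometries, in electronic energy at B3LYP-D3(BJ)/def2-SVP, and is set against the gas phase; the barrier is counted from the minimum at the reactant end of the path; up to 0.5 kcal/mol counts as about the same. The calculation gives a barrier of 21.2 kcal/mol in the gas phase. Acetonitrile lowers the barrier by 0.6 kcal/mol in the conductor-like model and lowers it by 0.6 kcal/mol in SMD. Toluene lowers the barrier by 0.4 kcal/mol in the conductor-like model and lowers it by 0.5 kcal/mol in SMD: both count as about the same as in the gas phase. Acetonitrile and toluene leave the barrier about where the other does, 0.2 kcal/mol apart, both in the conductor-like model. Charges are IAO charges. The labelled atoms are C9, C6, O7, C5, C4 and C2, the backbone chain as drawn, and the bonds that change at them are C9-C2, O7-C5, C6-O7, C5-C4, C9-C6 and C4-C2. The labelled atoms bear 0.19 e more charge, whatever its sign, at the transition state than at the reactant end of the path. Of every 100 steps computed alike whose labelled atoms bear over 0.10 e more charge, signs aside, at the transition state, acetonitrile in the conductor-like model lowers the barrier in 73, leaves it about the same in 20 and raises it in 7: this step is one of the 73 with the lower barrier; in SMD acetonitrile lowers this step's barrier.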